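The groups on and next to the reacting atoms can be read directly from the reaction as drawn: `CC(=O)[N-:3][N+:1](C)=[CH2:5].C[CH:8]=[CH2:4]>>CC(=O)[N:3]1[N:1](C)[CH2:5][C@@H:8](C)[CH2:4]1`. The step drawn here, read from left to right, is a 1,3-dipolar cycloaddition of an azomethine imine to an alkene.

In the azomethine imine `CC(=O)[N-:3][N+:1](C)=[CH2:5]`, a chain of three atoms runs from N3 through N1 to C5. N3 carries the formal negative charge and bears an acetyl group, with the carbonyl carbon attached directly to the nitrogen. N1 carries the formal positive charge and bears a methyl group; it is singly bonded to N3 and doubly bonded to C5. C5 is a methylene end with two hydrogens. The alkene `C[CH:8]=[CH2:4]` is propene. Its double bond joins C8 and C4: C8 bears one hydrogen and a methyl group, and C4 is a methylene end with two hydrogens.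

Two bonds form in this step, each between one end of the three-atom chain and one alkene carbon. The new bond C5-C8 joins the methylene end of the azomethine imine to the alkene carbon that bears the methyl group. The new bond N3-C4 joins the acetyl-bearing nitrogen to the terminal alkene carbon. C5-N1 drops to a single bond, and C8-C4 drops to a single bond.

The product `CC(=O)[N:3]1[CH2:4][C@H:8](C)[CH2:5][N:1]1C` contains a new five-membered ring with two adjacent nitrogens, and both of its nitrogens are formally neutral. C8 is now a stereocentre, bearing a methyl group and one hydrogen. The saddle point of this step has the exo shape.

Counted from the separated molecules: electronic energies, gas phase, geometries from B3LYP-D3(BJ)/def2-SVP throughout. This step's barrier reads 7.8 kcal/mol at B3LYP-D3(BJ)/def2-SVP and 13.3 kcal/mol at ωB97M-V/def2-TZVP, a move by +5.5 kcal/mol. Its class, 95 steps computed alike, has a median of +5.7 kcal/mol for that change, with eight of ten from +5.0 kcal/mol to +7.1 kcal/mol: this step lies inside that span. A next step of this class computed alike: its barrier at B3LYP-D3(BJ)/def2-SVP plus the class's median, give or take 1.4 kcal/mol, is what to expect at ωB97M-V/def2-TZVP: it held in eight of ten or more of these steps. This step's own sum, 13.5 kcal/mol, misses its barrier at ωB97M-V/def2-TZVP by 0.2 kcal/mol: within the allowance.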